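`c1ccc([CH:7]=[N+:6]=[N-:9])cc1.FC(F)[C:2]#[CH:5]>>FC(F)[C:2]1=[CH:5][C@@H:7](c2ccccc2)[N:6]=[N:9]1`

`COC(=O)[CH:7]=[N+:6]=[N-:9].FC(F)[C:2]#[CH:5]>>COC(=O)[C@@H:7]1[N:6]=[N:9][C:2](C(F)F)=[CH:5]1`

One class holds both reactions shown: taken from left to right as drawn, either one is a 1,3-dipolar cycloaddition of a diazo compound to an alkyne.

The phenyl member and the methoxycarbonyl member share their alkyne, which carries a difluoromethyl group on C2 and a hydrogen on C5, and they share the diazo chain of C7, N6 and N9, with one hydrogen on C7. The left-hand side of each reaction holds two separate molecules: the diazo compound, drawn with a positive charge on N6 and a negative charge on N9, and the alkyne. The right-hand side of each holds one uncharged molecule with a ring of five atoms, running C7, N6, N9, C2, C5. The bonds present on the right-hand side alone are C7-C5 and N9-C2, and these two close the ring. No link between two atoms is gone, but C7-N6 drops to a single bond, and C5-C2, a triple bond on the left-hand side, is a double bond on the right-hand side. The one group changed is the substituent on C7: a phenyl group in the phenyl member, and in the methoxycarbonyl member a methoxycarbonyl group, bonded through its carbonyl carbon. On the left-hand side this group sits directly on C7, an atom whose bonds change; on the right-hand side it sits on that same atom, now a ring member bonded to C5.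

Only the medium changes; the reaction energies stay electronic and at B3LYP-D3(BJ)/def2-SVP; in the solvent model no structure is relaxed again: reactants and products stand as optimised in the gas phase; a reaction energy is, for both members, the difference between the separate, relaxed molecules of the two sides, left-hand side subtracted from right-hand side; lower means further towards the negative; at 1.0 kcal/mol or less apart, two reaction energies are too close to call.

The reaction energies in the gas phase are -52.5 kcal/mol (the phenyl member) and -48.5 kcal/mol (the methoxycarbonyl member); the phenyl member's reaction energy is the lower of the two, by 4.0 kcal/mol.

The phenyl member has a reaction energy of -52.8 kcal/mol in a conductor-like polarizable continuum model of toluene, the methoxycarbonyl member one of -48.7 kcal/mol; the difference comes to 4.1 kcal/mol, and the lower value belongs to the phenyl member.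

The difference, the methoxycarbonyl member's reaction energy less the phenyl member's, is itself a reaction energy: that of a formal exchange, the methoxycarbonyl member's reaction run forwards and the phenyl member's run backwards.

The shifts from the gas phase to the conductor-like model of toluene are -0.3 kcal/mol (the phenyl member) and -0.2 kcal/mol (the methoxycarbonyl member); the difference reads +4.0 kcal/mol in the gas phase and +4.1 kcal/mol in the conductor-like model of toluene and so changes by 0.1 kcal/mol.

From 315 reactions of this class 329 pairs were formed and counted: signs aside, the median is 0.5 kcal/mol for a reaction energy's shift and 0.3 kcal/mol for a difference's change, and 0.8 kcal/mol bounds the change in eight pairs out of ten; 261 pairs can be ranked in the gas phase, and in the conductor-like model of toluene the ranking is unchanged in 241, reversed in none and lost, as too close, in 20; this pair was itself counted.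

Given a further pair from this class, the difference in the conductor-like model of toluene can be put equal to the one in the gas phase, a rule that is off by 0.8 kcal/mol or less eight times out of ten; the ranking is kept in 241 of 261 ranked pairs; single reaction energies are shifted more, but less than twice as much: 0.5 kcal/mol against 0.3 kcal/mol in the median; what is measured is the change of medium, not the error of the continuum model.

The rule, applied to this pair, misses by 0.1 kcal/mol, within the 0.8 kcal/mol allowed; and the phenyl member keeps the lower reaction energy from the gas phase to the conductor-like model of toluene.

How often such an estimate holds was counted on some computed cases of the class; for further cases it may hold less often.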